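In `COC(=O)C[C:8]([C:3](C)=[CH2:1])=[N+:6]=[N-:4]>>COC(=O)C[C:8]1=[C:3](C)[CH2:1][N:4]=[N:6]1`, the bond to be made is C1-N4, and no bond has to be broken. The step drawn here, read from left to right, is a 1,5-electrocyclisation of a vinyldiazo compound to a 3H-pyrazole.

What is the starting molecule? It is a diazo compound. C8 carries the diazo group, with N6 as the inner nitrogen, formally positive, and N4 as the terminal nitrogen, formally negative. C8 also bears a methylene group that leads to a methyl ester, and it is joined to the vinyl carbon C3. C3 carries a methyl group and is double-bonded to C1, a terminal methylene carbon.

Which atoms meet? The chain runs C1, C3, C8, N6, N4, and its two ends join: C1-N4 closes. C1-C3 and C8-N6 drop to single bonds, and C3-C8 rises to a double bond.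

What is new in the product? It has a five-membered ring of C1, C3, C8, N6 and N4. C1 is now a ring methylene bonded to N4, and the formal charges on N6 and N4 are gone.

Counted from the reactant at its lowest located minimum: electronic energies, gas phase, geometries from B3LYP-D3(BJ)/def2-SVP throughout. +0.3 kcal/mol: by so much this step's barrier moves from B3LYP-D3(BJ)/def2-SVP, 24.8 kcal/mol, to B3LYP-D3(BJ)/def2-TZVP, 25.1 kcal/mol. For that change the class's median is +0.1 kcal/mol over 99 steps computed alike; eight of ten lie between -0.5 kcal/mol and +0.4 kcal/mol; this step lies inside that span. Little comes from the class's median move, +0.1 kcal/mol, so look to the allowance; the B3LYP-D3(BJ)/def2-TZVP barrier of a next step computed alike is estimated from its B3LYP-D3(BJ)/def2-SVP barrier by adding the class's median, and 0.6 kcal/mol is the allowance: eight of ten or more of the steps counted came within the allowance. With nothing added this step's barriers at B3LYP-D3(BJ)/def2-SVP and at B3LYP-D3(BJ)/def2-TZVP lie 0.3 kcal/mol apart; the median puts the sum at 24.9 kcal/mol, a distance of 0.2 kcal/mol: within the allowance. The 99 steps counted include this step.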